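The ring of atoms in which the bonds change exists at the saddle point of this reaction: `CS[C:1](=[S:4])[O:8][CH2:3][C@H:5](C)C(C)=O>>CS[C:1]([SH:4])=[O:8].CC(=O)[C:5](C)=[CH2:3]`. The step drawn here, read from left to right, is a Chugaev elimination. At that saddle point the reacting atoms form a ring of six atoms, which runs from C1 through S4, H5, C5, C3 and O8 back to C1.

The reactant `CS[C:1](=[S:4])[O:8][CH2:3][C@H:5](C)C(C)=O` is a single open-chain molecule, and all of its atoms are formally uncharged. C1 is a thiocarbonyl carbon with three neighbours: the sulfur of a methylsulfanyl group, the doubly bonded sulfur S4 and the singly bonded oxygen O8. O8 links C1 to the methylene carbon C3, and C3 is bonded to C5. C5 is the stereocentre of the reactant. Besides C3, it bears H5, a methyl group and an acetyl group. The carbonyl group of that acetyl group therefore stands directly on a reacting atom, while the methylsulfanyl group stands on the reacting atom C1 at the other end of the chain.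

Reading the two sides of the reaction atom by atom gives six bond changes. One bond forms and two break, while three others change in order. H5-S4 forms, and this is the new bond that carries the hydrogen over to sulfur. H5-C5 breaks, which takes that hydrogen from the stereocentre. C3-O8 breaks, and this cut divides the reactant into two molecules. C5-C3 rises to a double bond. O8-C1 rises to a double bond, and C1-S4 drops to a single bond. The doubly bonded atom on C1 is thus S4 in the reactant and O8 in the product.

The two products carry these changes. In `CS[C:1](=[O:8])[SH:4]`, C1 keeps its methylsulfanyl group and now bears the doubly bonded O8 and the thiol group made of S4 and the former H5. In `[CH2:3]=[C:5](C)C(C)=O`, C3 is a terminal methylene carbon, doubly bonded to C5. C5 keeps its methyl and acetyl groups and is no longer a stereocentre, and the new carbon-carbon double bond stands next to the carbonyl group of the acetyl group.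

At B3LYP-D3(BJ)/def2-SVP in the gas phase: electronic energies, counted from the minimum at the reactant end of the path; a bond's progress is the share made of its change in Wiberg bond order between the path's two ends. The barrier comes to 34.4 kcal/mol, the reaction energy to +0.7 kcal/mol. The saddle point in numbers: H5-S4 1.75 Å (bond order 0.36), H5-C5 1.28 Å (bond order 0.51) and C3-O8 1.99 Å (bond order 0.37). The 61 steps of its class, computed alike, have a median of 45% for how far the three forming and breaking bonds have come at the saddle point, and eight of ten lie between 40% and 51%; here it is 47% on the mean: this step lies inside that span. Cut in two at their median reaction energy, +3.3 kcal/mol, these steps part so: the half with the lower reaction energies has its saddle points at a median of 42%, the other half at 48%: in this class the bonds have come less far at the saddle points of the steps with the lower reaction energies; this step is of the half with the lower reaction energies. Three classes computed alike, in the order of their median reaction energies, each with that median and with the median of how far the bonds have come at its saddle points: a [4+2] cycloaddition of an alpha-oxoketene with an alkyne to a 4H-pyran-4-one, 102 steps: -58.8 kcal/mol, 24%; a Chapman rearrangement, 111 steps: -18.7 kcal/mol, 46%; this step's class, 61 steps: +3.3 kcal/mol, 45%. Within 6 points of the median of this step's class: there lie eight of ten or more of its steps, and so much a next step of the class has to allow for; less far the lower that next step's reaction energy.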